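`N#CC[C:1](CC#N)=[S+:9][O-:7].N#C[C:4]#[C:5]C#N`

On the left of this step you see a carbon, C1, carrying two cyanomethyl groups, and an alkyne whose carbons, C4 and C5, carry one cyano group each: `N#CC[C:1](CC#N)=[S+:9][O-:7].N#C[C:4]#[C:5]C#N>>N#CC[C:1]1(CC#N)[S:9][O:7][C:5](C#N)=[C:4]1C#N`.

As drawn, from left to right, this step is a 1,3-dipolar cycloaddition of a sulfine (a thiocarbonyl oxide) to an alkyne.

What exactly is the sulfine? C1 is drawn with a double bond to S9, S9 has a positive formal charge, and O7, bonded to S9, has a negative one. Each cyanomethyl group is attached to C1 through its methylene carbon, and the cyano group stands on that methylene carbon. What is its partner? It is a linear chain of four carbons capped by a nitrogen at each end, with C4 and C5 joined by the triple bond in the middle.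

And the right side? You have one molecule with no formal charges, holding a ring of five atoms, linked as C1, S9, O7, C5 and C4. Which bonds are new? C1-C4 forms and O7-C5 forms, and these two bonds tie the ends of the sulfine's three-atom chain to the two alkyne carbons. Which are gone? No pair of bonded atoms comes apart as drawn. C1-S9 drops to a single bond. C4-C5, triple on the left, is a double bond on the right, inside the ring.

What sits at the reacting atoms now? C1 has four single bonds: to S9, to C4 and to the two cyanomethyl groups. On the ring's double bond, C4 bears C1 and a cyano group, while C5 bears O7 and a cyano group.

Both levels are run on one set of geometries, from B3LYP-D3(BJ)/def2-SVP; by reaction energy is meant the difference between the separate, relaxed molecules of the two sides; the comparison is of electronic energies in the gas phase.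

This step's reaction energy reads -48.0 kcal/mol at B3LYP/def2-SVP and -57.9 kcal/mol at B3LYP-D3(BJ)/def2-SVP, a shift of -9.9 kcal/mol.

Over 679 counted steps of this class, the shift has its median at -8.7 kcal/mol; -10.6 kcal/mol to -6.5 kcal/mol holds eight of ten; this step, one of those counted, lies inside that span.

For a further step of this class, take 8.7 kcal/mol off the value at B3LYP/def2-SVP, and the result estimates that step's reaction energy at B3LYP-D3(BJ)/def2-SVP, allowing 2.2 kcal/mol, that span's farthest reach from its median; what the margin covers is the shift's spread among the counted steps, not the error of either level.

For this step the rule yields -48.0 kcal/mol less 8.7 kcal/mol, that is -56.7 kcal/mol, where B3LYP-D3(BJ)/def2-SVP gives -57.9 kcal/mol; the two values lie 1.2 kcal/mol apart, inside the margin. A basis as small as def2-SVP describes oxidised sulfur poorly. With the geometries unchanged, a better level, ωB97M-V/def2-TZVP, gives this step a reaction energy of -51.8 kcal/mol.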